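Start with the bonds to be made and broken in `C[SiH:9](C)[CH2:2]/[CH:8]=[CH:7]/F>>C[SiH:9](C)[C@H:7](F)[CH:8]=[CH2:2]`. Si9-C7 forms. Si9-C2 breaks. Read along the chain, C2-C8 rises to a double bond and C8-C7 drops to a single bond. As drawn, from left to right, this step is a 1,3-silyl shift of an allylsilane.

As a chemist I look at the silicon, which carries two methyl groups and a hydrogen and moves from the methylene end C2 over to C7, the carbon with the fluorine. Before anyone quotes a barrier for that move, three things need asking. How high is the climb? Which kind of energy stands behind the figure? How far does the figure move when the method changes?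

Energies are given in electronic energy at ωB97M-V/def2-TZVP//B3LYP-D3(BJ)/def2-SVP in the gas phase, unless something else is named, and a barrier is counted from the reactant at its lowest located minimum. On that footing the move faces a 54.3 kcal/mol barrier in electronic energy above the reactant at its lowest located minimum at ωB97M-V/def2-TZVP//B3LYP-D3(BJ)/def2-SVP in the gas phase. That is the bare electronic figure, and the corrections can now go on one at a time.

Zero-point energy is the first of them, and with it the calculation has a 52.8 kcal/mol barrier in electronic energy with zero-point energy above the reactant at its lowest located minimum at ωB97M-V/def2-TZVP//B3LYP-D3(BJ)/def2-SVP in the gas phase. Put as a shift, going from electronic energy to electronic energy with zero-point energy at B3LYP-D3(BJ)/def2-SVP in the gas phase lowers the barrier, counted from the reactant at its lowest located minimum, by 1.5 kcal/mol. The enthalpy of activation is the heat that has to be put in at constant pressure to take the reactant up to the saddle point. For this move the figure is a 52.6 kcal/mol barrier in enthalpy above the reactant at its lowest located minimum at ωB97M-V/def2-TZVP//B3LYP-D3(BJ)/def2-SVP in the gas phase. Put as a shift again, going from electronic energy to enthalpy at B3LYP-D3(BJ)/def2-SVP in the gas phase lowers the barrier, counted from the reactant at its lowest located minimum, by 1.7 kcal/mol.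

Free energy comes next, and the step has a 53.8 kcal/mol barrier in free energy (harmonic, 1 atm) above the reactant at its lowest located minimum at ωB97M-V/def2-TZVP//B3LYP-D3(BJ)/def2-SVP in the gas phase. With the other standard state, the calculation has a 53.8 kcal/mol barrier in free energy (harmonic, 1 M) above the reactant at its lowest located minimum at ωB97M-V/def2-TZVP//B3LYP-D3(BJ)/def2-SVP in the gas phase. Treating the low modes after Grimme gives a 53.5 kcal/mol barrier in free energy (low modes after Grimme, 1 atm) above the reactant at its lowest located minimum at ωB97M-V/def2-TZVP//B3LYP-D3(BJ)/def2-SVP in the gas phase. The same treatment at the other standard state gives a 53.5 kcal/mol barrier in free energy (low modes after Grimme, 1 M) above the reactant at its lowest located minimum at ωB97M-V/def2-TZVP//B3LYP-D3(BJ)/def2-SVP in the gas phase.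

Now leave the structures alone and change the method. With the saddle point and the minima on both sides kept as optimised at B3LYP-D3(BJ)/def2-SVP, the barrier in electronic energy above the reactant at its lowest located minimum in the gas phase comes to 56.0 kcal/mol at B3LYP-D3(BJ)/def2-SVP, 56.9 kcal/mol at B3LYP/6-31G(d), 54.9 kcal/mol at B3LYP-D3(BJ)/def2-TZVP, 57.5 kcal/mol at ωB97X-D/6-311+G(d,p) and 54.3 kcal/mol at ωB97M-V/def2-TZVP. Three of those figures also read as shifts. To begin with, set against B3LYP-D3(BJ)/def2-SVP, B3LYP/6-31G(d)//B3LYP-D3(BJ)/def2-SVP moves the barrier, counted from the reactant at its lowest located minimum, by 0.9 kcal/mol, which counts as about the same, both in electronic energy in the gas phase. Next, set against B3LYP-D3(BJ)/def2-SVP, B3LYP-D3(BJ)/def2-TZVP//B3LYP-D3(BJ)/def2-SVP lowers the barrier, counted from the reactant at its lowest located minimum, by 1.1 kcal/mol, both in electronic energy in the gas phase. Finally, set against B3LYP-D3(BJ)/def2-SVP, ωB97X-D/6-311+G(d,p)//B3LYP-D3(BJ)/def2-SVP raises the barrier, counted from the reactant at its lowest located minimum, by 1.5 kcal/mol, both in electronic energy in the gas phase.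

Where does the step lead? The step has a reaction energy of 5.7 kcal/mol in electronic energy between the minima at the two ends of the path at B3LYP-D3(BJ)/def2-SVP in the gas phase. The step carries a reaction energy of 5.1 kcal/mol in electronic energy between the minima at the two ends of the path at ωB97M-V/def2-TZVP//B3LYP-D3(BJ)/def2-SVP in the gas phase.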